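`[Cl:7][C:3][Cl:5].CCC(=O)[C:6]#[C:9]CC`

Two chlorine atoms, Cl5 and Cl7, sit on C3 of `[Cl:7][C:3][Cl:5]`, and these two bonds are all that C3 has as drawn, with no hydrogen and no formal charge on it. In `CCC(=O)[C:6]#[C:9]CC` the triple bond joins C6 and C9, and neither carbon bears hydrogen: C6 is bonded to the carbonyl carbon of a propanoyl group, whose oxygen stands one atom away from C6, while C9 is bonded to the methylene end of an ethyl group. The two ends of the triple bond carry different groups. The right-hand side holds one molecule, `CCC(=O)[C:6]1=[C:9](CC)[C@@:3]1([Cl:7])[Cl:5]`. As drawn, from left to right, this step is an addition of a singlet carbene to an alkyne (a cyclopropene forms). Two bonds are new in that product, C3-C9 and C3-C6, and they share C3 as their common end. C3 carries four bonds on this side of the arrow. No bond is gone outright in the drawing: C9-C6 stands as a triple bond on the left and as a double bond on the right. C3, C6 and C9 make up a three-membered ring, and the double bond between C6 and C9 lies inside it, with the carbonyl carbon attached at C6. The class is one in which two molecules become one; geometries, harmonic frequencies and energies are all computed at B3LYP-D3(BJ)/def2-SVP in the gas phase; a reaction energy here is the product side's energy less the reactant side's, taken between the separate, relaxed molecules of the two sides. This step's reaction energy is -74.0 kcal/mol in electronic energy and -70.8 kcal/mol with zero-point energy: a correction of +3.2 kcal/mol. Every vibration keeps some energy even at absolute zero, its zero-point energy; one molecule made from two has more vibrations than the two had together. Whatever the class, over 22,029 computed steps in which two molecules become one, the largest with 28 non-hydrogen atoms, the middle one of the corrections is +4.5 kcal/mol; four in five stay between +3.4 kcal/mol and +5.6 kcal/mol; so a step of no known class is estimated by its electronic reaction energy plus 4.5 kcal/mol, with 1.1 kcal/mol as the margin. That count is mostly of cycloadditions, though, and a whole class of any kind can lie outside its margin. Counting this class alone, 239 steps give a median correction of +3.7 kcal/mol, four in five between +3.4 kcal/mol and +3.9 kcal/mol; the step told here stands under that range. The class's rule gives a further step's reaction energy with zero-point energy as its electronic reaction energy plus 3.7 kcal/mol, give or take 0.3 kcal/mol (how far that range reaches from its median); the margins told here describe the correction's spread, not the reaction energy's accuracy. Here the rule by the count of molecules yields -69.5 kcal/mol and the calculation -70.8 kcal/mol: a gap of 1.3 kcal/mol, outside that rule's margin of 1.1 kcal/mol. The class's rule on this step: -74.0 kcal/mol plus 3.7 kcal/mol gives -70.3 kcal/mol, 0.5 kcal/mol from the computed -70.8 kcal/mol, outside the class's margin of 0.3 kcal/mol; here the class's rule comes nearer.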